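Exam question: what bonds change in the step `O=c1o[cH:1][cH:9][cH:7][cH:6]1.CS[C:5]#[C:3]C>>CS[C:5]1=[C:3](C)[C@@H:1]2OC(=O)[C@H:6]1[CH:7]=[CH:9]2`, and how high is its barrier? In the ring, C1 carries the ring oxygen and C6 is bonded to the carbonyl carbon of the ester group; on the alkyne, C5 carries the methylthio group and C3 a methyl group. Partner A is `O=c1[cH:6][cH:7][cH:9][cH:1]o1`, which bears C1, C6, C7 and C9, and partner B is `C[C:3]#[C:5]SC`, which bears C3 and C5. As drawn, from left to right, this step is a Diels-Alder reaction of a 2-pyrone with an alkyne. Two bonds have to form, C6-C5 and C1-C3, and the ester link between C1 and C6 stays in the drawn product. The triple bond C5-C3 drops to a double bond, C7-C9 rises to a double bond, and C6-C7 and C9-C1 each drop to a single bond.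

What do the two forming bonds measure at the transition state? The optimised structure has 2.43 Å for C6-C5 and 2.11 Å for C1-C3 at the transition state. How far has each come in bond order? Here, charges are IAO charges and bond orders are Wiberg bond orders in the IAO basis, at B3LYP-D3(BJ)/def2-SVP. The saddle point carries a bond order of 0.25 for C6-C5 at the transition state and a bond order of 0.40 for C1-C3. C6-C5 has made 26% of its change in bond order, and C1-C3 has made 41% of its change in bond order. At the transition state, C6-C5 is less advanced than C1-C3. Where does that place the saddle point between the two ends? The two forming bonds have made 33% of their change in bond order on average at the transition state, and this is an early transition state. Along the path the bonds change in one stage.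

Which partner gives electrons? Partner B has given up 0.06 e of charge at the transition state. Which pair of frontier orbitals lies closer in energy? Here, the gap from the HOMO of partner A to the LUMO of partner B at B3LYP-D3(BJ)/def2-SVP, 6.9 eV, is larger than the gap from the HOMO of partner B to the LUMO of partner A at B3LYP-D3(BJ)/def2-SVP, 3.9 eV.

Energies come next: energies are given in free energy (harmonic, 1 M) at ωB97M-V/def2-TZVP//B3LYP-D3(BJ)/def2-SVP in the gas phase, unless something else is named, and a barrier is counted from the complex of the two partners. What does it cost to bend each partner into shape? The electronic distortion energy of partner A at B3LYP-D3(BJ)/def2-SVP in the gas phase, 20.5 kcal/mol, is larger than that of partner B, 17.1 kcal/mol. Once bent, the two partners meet with an electronic interaction energy of -18.0 kcal/mol between the two distorted partners at the transition state at B3LYP-D3(BJ)/def2-SVP in the gas phase. How high is the barrier? The calculation gives a 33.3 kcal/mol barrier at ωB97M-V/def2-TZVP//B3LYP-D3(BJ)/def2-SVP in the gas phase, in free energy (harmonic, 1 M), above the complex of the two partners. Where does the step end? It closes with a reaction energy of -26.2 kcal/mol at ωB97M-V/def2-TZVP//B3LYP-D3(BJ)/def2-SVP in the gas phase, in free energy (harmonic, 1 M), between the minima at the two ends of the path.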